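The bond that has to break in `CC(=O)c1ccc([C@H:9]2[CH:5]=[C:8](C(F)(F)F)[O:1]2)cc1>>CC(=O)c1ccc(/[CH:9]=[CH:5]/[C:8](C(F)(F)F)=[O:1])cc1` is O1-C9, and no new bond between separate atoms has to form. In the drawing, C8-C5 drops to a single bond, O1-C8 rises to a double bond and C5-C9 rises to a double bond.

The left-hand structure holds a four-membered ring of one oxygen and three carbons. The right-hand structure holds an open chain, with a trans double bond between the benzene ring and the carbonyl group. O1 is bonded to C8 and C9 on the left, and to C8 alone on the right. C5 stands between C8 and C9 in both structures. C8 carries the trifluoromethyl group on both sides, and C9 carries the benzene ring with its acetyl group. C9 is a stereocentre on the left and a double-bond carbon on the right. As drawn, from left to right, this step is a four-electron ring opening of a 2H-oxete.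

Energies are given in electronic energy at B3LYP-D3(BJ)/def2-SVP in the gas phase, unless something else is named, and a barrier is counted from the minimum at the reactant end of the path. By bond order is meant the Wiberg bond order in the IAO basis, by charge the IAO charge. The bond to look at along the path is O1-C9, the one that has to break. Take O1-C9 here: at 2% of the stretch of the path in which the bonds change the electronic energy at B3LYP-D3(BJ)/def2-SVP in the gas phase is 5.6 kcal/mol above the minimum at the reactant end of the path, with O1-C9 at 1.56 Å (bond order 0.84).

How far apart do O1 and C9 stand in the middle of the stretch? At 49% of that stretch the energy is 15.8 kcal/mol, with O1-C9 at 1.94 Å (bond order 0.55).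

Where does the transition state lie? The transition state lies at 55% of the stretch of the path in which the bonds change. Judged by how far the bond change has come at the transition state, 50% (under 40% early, over 60% late), the transition state is central; the per cent of the stretch says where it lies on the way, which is another measure.

How high is the barrier for breaking O1-C9? The calculation gives a 16.1 kcal/mol barrier in electronic energy above the minimum at the reactant end of the path at B3LYP-D3(BJ)/def2-SVP in the gas phase, and beside it stands a 20.3 kcal/mol barrier in electronic energy above the minimum at the reactant end of the path at ωB97M-V/def2-TZVP//B3LYP-D3(BJ)/def2-SVP in the gas phase.

Where does O1-C9 reach the midpoint of its change? O1-C9 reaches half of its change at 56% of the stretch of the path in which the bonds change. Along the path the bonds change in one stage.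

The bond to look at now is again O1-C9: at 95% of the stretch of the path in which the bonds change the electronic energy at B3LYP-D3(BJ)/def2-SVP in the gas phase is 5.5 kcal/mol above the minimum at the reactant end of the path, with O1-C9 at 2.27 Å (bond order 0.13).

At 95% of that stretch the path is not yet at its end: the energy there lies 38.5 kcal/mol above the minimum at the product end of the path. The calculation places the step as drawn at a -33.0 kcal/mol reaction energy in electronic energy between the minima at the two ends of the path at B3LYP-D3(BJ)/def2-SVP in the gas phase.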